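How far along its path does the saddle point of this step lie, and where does that place the step among the steps of its class? Read off the drawn reaction, `c1cncc([C:5](/[CH:2]=[CH:7]\[CH:1]=[CH2:8])=[CH2:3])c1>>c1cncc([C:5]2=[CH:2][CH:7]=[CH:1][CH2:8][CH2:3]2)c1`, one group stands on the six reacting atoms: a pyridine ring on C5, bonded through a ring carbon that has one ring carbon between it and the ring nitrogen. C5 carries no hydrogen, and its two other neighbours are C3 and C2. C3 is a methylene end and stands right next to the carbon with the pyridine ring. C8 is the other methylene end, and its one carbon neighbour is C1. C2, C7 and C1 each carry one hydrogen and no other group. The step drawn here, read from left to right, is a 6 pi electrocyclic ring closure.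

The reactant is an open chain of six carbons, running C3, C5, C2, C7, C1, C8, with double bonds at C3-C5, C2-C7 and C1-C8 and single bonds at C5-C2 and C7-C1. One bond forms: C8-C3 joins the two methylene ends, and the chain closes. No bond breaks, and no hydrogen moves from one atom to another. The five bonds of the old chain all change their order. C1-C7 rises to a double bond. C2-C5 rises to a double bond. C8-C1 drops to a single bond. C7-C2 drops to a single bond. C5-C3 drops to a single bond.

The product is a six-membered carbon ring. Going round it, one meets C5, C2, C7, C1, C8 and C3. It holds two double bonds, C5-C2 and C7-C1, joined by the single bond C2-C7. C8 and C3 are now neighbouring methylene groups of the ring. The pyridine ring stays on C5, which in the product is a doubly bonded ring carbon with C3 on one side and C2 on the other. The pyridine ring itself is drawn alike on both sides of the arrow.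

At B3LYP-D3(BJ)/def2-SVP in the gas phase: electronic energies, counted from the minimum at the reactant end of the path; a bond's progress is the share made of its change in Wiberg bond order between the path's two ends. The step has a barrier of 18.4 kcal/mol and a reaction energy of -27.0 kcal/mol. At the saddle point C8-C3 measures 2.27 Å (bond order 0.42). There the forming bond has come 41% of its way; in its class, 174 steps computed alike, the median is 40% and eight of ten lie between 37% and 41%: this step lies at the upper edge of that span, within a point of its end. Of these steps the half with a reaction energy of -22.7 kcal/mol or under has its saddle points at a median of 41%, the other half at 39%: 2 points apart, the more downhill half the further along, but step by step the tie is weak (a correlation of -0.45 between reaction energy and progress; short of -0.50): in this class the two halves do not part clearly; this step is of the more downhill half. From class to class: of the 87 classes computed alike, the third whose median reaction energies are the most downhill (-107.9 kcal/mol to -31.5 kcal/mol) has its classes' saddle points at a median of 27%, the middle third 39%, the third at the uphill end (-9.5 kcal/mol to +39.7 kcal/mol) 51%; this step's class, at -22.7 kcal/mol, is of the middle third; for related steps textbooks know this direction, the more downhill the earlier the saddle point, as the Hammond postulate; inside this step's own class, as said, the halves do not show it. In this step's class the bonds have come within 3 points of the class's median in eight of ten or more of the steps: so much to allow for on a next step of the class.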